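You have an ester group at one end of the reactant and a phenyl ring carrying two fluorine atoms at the other, as this step shows: `CO[C:5](=[O:9])[CH-:3][N+:4]#[C:7]c1cc(F)cc(F)c1>>CO[c:5]1[o:9][c:7](-c2cc(F)cc(F)c2)[n:4][cH:3]1`. The step drawn here, read from left to right, is a ring closure of a C-acyl nitrile ylide to an oxazole.

What sits on each reacting atom? C7 carries the phenyl ring, whose two fluorine atoms both stand meta to the ring carbon bonded to C7, and C7 is triply bonded to N4. N4 bears the formal positive charge and has C3 as its other neighbour. C3 holds one hydrogen and the formal negative charge, and it is joined to C5, the carbonyl carbon of the ester group. C5 carries the methoxy group and is double-bonded to O9, the carbonyl oxygen. The reactant is an open chain, joined in the sequence O9, C5, C3, N4, C7.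

And the other side? The product is an oxazole with no formal charge on any atom. Its ring has five members: three carbons, one nitrogen and one oxygen.

Which bond is new? C7-O9 forms, and this new bond closes the ring, with O9 between C5 and C7. Is any link between two atoms gone? No, the other changes are changes of bond multiplicity. C5-O9 drops to a single bond. C3-C5 rises to a double bond. C7-N4 is a triple bond in the reactant and a double bond in the product, when you draw the ring with alternating bonds.

Both levels are run on one set of geometries, from B3LYP-D3(BJ)/def2-SVP; reaction energies are differences between the reactant and the product, each at its lowest located minimum; the energies are electronic, in the gas phase. This step's reaction energy reads -25.1 kcal/mol at B3LYP-D3(BJ)/def2-SVP and -22.7 kcal/mol at B3LYP-D3(BJ)/def2-TZVP, a shift of +2.4 kcal/mol. In this class, with 54 steps counted, the same change of level shifts the reaction energy by +2.3 kcal/mol in the median, by +1.6 kcal/mol to +3.0 kcal/mol in eight of ten; this step, one of those counted, lies inside that span. Given a further step of the class, the reaction energy at B3LYP-D3(BJ)/def2-TZVP is estimated as the one at B3LYP-D3(BJ)/def2-SVP plus 2.3 kcal/mol; 0.7 kcal/mol is the margin, that span's farthest reach from its median; such a margin covers the move from one level to the other and says nothing of the error left at the second. On this step: -25.1 kcal/mol plus 2.3 kcal/mol gives -22.8 kcal/mol; at B3LYP-D3(BJ)/def2-TZVP the calculation gives -22.7 kcal/mol, a gap of 0.1 kcal/mol, inside the margin; without the median shift the two values lie 2.4 kcal/mol apart. With the geometries unchanged, a better level, ωB97M-V/def2-TZVP, gives this step a reaction energy of -32.5 kcal/mol.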